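Question: for the ring closure `N/[CH:8]=[CH:9]\[N:3]=[CH2:2]>>N[CH:8]1[CH2:2][N:3]=[CH:9]1`, how high is the barrier, how long is the new bond at the saddle point, and where on the path does the saddle point lie?

The forecaster thought at once of a four-electron electrocyclic closure. The drawn structures show what has to happen. In the reactant `N/[CH:8]=[CH:9]\[N:3]=[CH2:2]` the methylene carbon C2 is doubly bonded to N3, N3 is singly bonded to C9, and C9 is doubly bonded to C8, which carries the amino group. In the product `N[CH:8]1[CH2:2][N:3]=[CH:9]1` the two ends of this chain are joined. C8-C2 forms, and a ring of four atoms results. C9-C8 drops to a single bond, C9-N3 rises to a double bond, and C2-N3 drops to a single bond.

The forecaster reasoned, mistakenly, that the cis arrangement about the double bond of the chain would let the two ends reach each other; what brings them within reach is the s-cis conformation about the C9-N3 single bond. It reasoned that the closure would give up the delocalization of an open conjugated chain for a tight small ring, so that the step should cost energy overall. The forecaster argued that the amino group would make the open chain still more comfortable, and that it would soften the transition state only a little. On the barrier it therefore expected a demanding climb. The forecaster inferred that a step which costs energy should have its transition state toward the product side. The new bond was expected to be only partly made there, closer than a mere contact of the two carbons but longer than a finished bond.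

Now the calculation, geometry first. The transition state found has a single imaginary frequency of 721i cm-1, and the path runs in one stage. The calculation gives a C8-C2 distance of 2.15 Å at the transition state, against a C8-C2 distance of 1.56 Å at the product end of the path. A word on terms: by bond order is meant the Wiberg bond order in the IAO basis, by charge the IAO charge. The calculation gives C8-C2 with a bond order of 0.57 at the transition state, and C8-C2 has covered 54% of the way to its product bond order. The other three ring bonds appear as C9-C8 with a bond order of 1.23, C9-N3 with a bond order of 1.65 and C2-N3 with a bond order of 1.31. The charges on the two joining carbons come out as -0.04 e on C8 at the reactant end of the path and -0.15 e on C2. At the saddle point the calculation puts -0.07 e on C8 at the transition state and -0.16 e on C2.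

For the energies, energies are given in electronic energy at B3LYP-D3(BJ)/def2-SVP in the gas phase, unless something else is named, and a barrier is counted from the minimum at the reactant end of the path. The calculation gives a barrier of 52.5 kcal/mol in electronic energy above the minimum at the reactant end of the path at B3LYP-D3(BJ)/def2-SVP in the gas phase. For the whole step it gives a reaction energy of 13.1 kcal/mol in electronic energy between the minima at the two ends of the path at B3LYP-D3(BJ)/def2-SVP in the gas phase.

The verdicts, item by item. On the length of the new bond: the blind forecast of 2.15 Å for C8-C2 at the transition state came out exactly right, which counts as a hit. On the place of the saddle point along the path: the blind forecast that the transition state would be late does not hold: the saddle point is central. On the height of the climb: the blind forecast of 41.0 kcal/mol for the barrier in electronic energy above the minimum at the reactant end of the path at B3LYP-D3(BJ)/def2-SVP in the gas phase came out 11.5 kcal/mol too low.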